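Two bonds have to be made in `CS(=O)(=O)[N:3]=[N+:1]=[N-:7].CC(C)O[CH:6]=[CH2:9]>>CC(C)O[C@H:6]1[N:3](S(C)(=O)=O)[N:1]=[N:7][CH2:9]1`: N3-C6 and N7-C9. None is drawn as breaking outright. N3 bears the sulfonyl group and joins C6, the carbon that carries the isopropoxy oxygen, while the terminal nitrogen N7 joins the methylene end C9. As drawn, N3-N1 drops to a single bond, and C6-C9 drops to a single bond. The chain N3, N1, N7 carries formal charges, plus on N1 and minus on N7, and the alkene supplies the two carbons C6 and C9. Three nitrogens and two carbons thus close one ring. As drawn, from left to right, this step is a 1,3-dipolar cycloaddition of an azide to an alkene. At the transition state the reacting atoms form a ring of five atoms.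

How high is the barrier of this step, and from which point on the path is it counted? How does the number move when the level of theory changes on unchanged geometries? Both questions call for an energy. Unless something else is named, barriers are counted from the separated molecules and given in electronic energy, in the gas phase, at ωB97M-V/def2-TZVP//B3LYP-D3(BJ)/def2-SVP. On this footing the calculation finds a barrier of 12.6 kcal/mol at ωB97M-V/def2-TZVP//B3LYP-D3(BJ)/def2-SVP in the gas phase, in electronic energy, above the separated molecules. That figure has the two molecules apart at the start. The reactant end of the path is a minimum of its own, the complex of the two partners, and for the same saddle point the calculation has a barrier of 18.9 kcal/mol at ωB97M-V/def2-TZVP//B3LYP-D3(BJ)/def2-SVP in the gas phase, in electronic energy, above the complex of the two partners. How far apart do the two zeros lie at the level of the geometries? Counted from the complex of the two partners the barrier in electronic energy at B3LYP-D3(BJ)/def2-SVP in the gas phase is 10.1 kcal/mol higher than counted from the separated molecules. Keep basis-set superposition in mind: with a double-zeta basis, partners that sit close use each other's basis functions, so the complex and the saddle point both come out a few kcal/mol too low relative to the separated molecules.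

The next variable is the level of theory. What does each level give? With the saddle point and the minima on both sides kept as optimised at B3LYP-D3(BJ)/def2-SVP, the barrier in electronic energy above the separated molecules in the gas phase comes to 3.9 kcal/mol at B3LYP-D3(BJ)/def2-SVP, 9.7 kcal/mol at M06-2X/6-31G(d), 10.1 kcal/mol at ωB97X-D/6-311+G(d,p), 14.0 kcal/mol at ωB97X-D/def2-TZVP and 12.6 kcal/mol at ωB97M-V/def2-TZVP. How far does each of three of these levels stand from the level of the geometries? In the first comparison, set against B3LYP-D3(BJ)/def2-SVP, M06-2X/6-31G(d)//B3LYP-D3(BJ)/def2-SVP raises the barrier, counted from the separated molecules, by 5.8 kcal/mol; both barriers are in electronic energy in the gas phase. In the second, set against B3LYP-D3(BJ)/def2-SVP, ωB97X-D/6-311+G(d,p)//B3LYP-D3(BJ)/def2-SVP raises the barrier, counted from the separated molecules, by 6.2 kcal/mol; both barriers are in electronic energy in the gas phase. In the third, set against B3LYP-D3(BJ)/def2-SVP, ωB97X-D/def2-TZVP//B3LYP-D3(BJ)/def2-SVP raises the barrier, counted from the separated molecules, by 10.1 kcal/mol; both barriers are in electronic energy in the gas phase.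

Where does the step lead? Its end point is the ring `CC(C)O[C@@H:6]1[CH2:9][N:7]=[N:1][N:3]1S(C)(=O)=O`, in which N3 carries the sulfonyl group and C6 the isopropoxy group. The step shows a -20.2 kcal/mol reaction energy at B3LYP-D3(BJ)/def2-SVP in the gas phase, in electronic energy, between the minima at the two ends of the path. The step has a -24.6 kcal/mol reaction energy at ωB97M-V/def2-TZVP//B3LYP-D3(BJ)/def2-SVP in the gas phase, in electronic energy, between the minima at the two ends of the path.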